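`O=S(=O)(c1ccccc1)/[CH:6]=[CH:5]/[CH:9]=[CH2:7].FC[CH:4]=[O:8]`

Start with what you can read off the drawing. One end of the diene, C6, carries the phenylsulfonyl group. The other end, C7, is a bare methylene end. In the partner, C4 is the aldehyde carbon and carries a fluoromethyl group, and O8 is its carbonyl oxygen. Here is the reaction as drawn: `O=S(=O)(c1ccccc1)/[CH:6]=[CH:5]/[CH:9]=[CH2:7].FC[CH:4]=[O:8]>>O=S(=O)(c1ccccc1)[C@H:6]1[CH:5]=[CH:9][CH2:7][C@H:4](CF)[O:8]1`.

The step drawn here, read from left to right, is a hetero-Diels-Alder reaction of a diene with a heterodienophile.

Which bonds change? C7-C4 forms and C6-O8 forms, so a ring of six atoms closes. C9-C5 rises to a double bond, while C7-C9 and C5-C6 each drop to a single bond, and C4-O8 drops to a single bond. This path is the exo one.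

What should the climb cost? The forecaster reasoned that a carbonyl group would be a reluctant partner with no catalyst present. It expected poor overlap between a diene and a carbonyl group that were both electron-poor. The forecaster concluded that the barrier should lie above that of a typical all-carbon case. And the far end of the step? The forecaster reasoned that two pi bonds would become two single bonds, one of them a strong carbon-oxygen bond. It thought the strong carbon-oxygen pi bond would make the step less exothermic than an all-carbon one, and it expected the lost conjugation of the sulfone to cost energy.

For everything that comes now, the level is ωB97M-V/def2-TZVP//B3LYP-D3(BJ)/def2-SVP in the gas phase, the energies are given in electronic energy and a barrier is counted from the separated molecules, unless something else is named.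

So how high is the saddle point? The calculation gives a 25.6 kcal/mol barrier in electronic energy above the separated molecules at ωB97M-V/def2-TZVP//B3LYP-D3(BJ)/def2-SVP in the gas phase. On the height of that point, the blind forecast of 25.0 kcal/mol for the barrier in electronic energy above the separated molecules at ωB97M-V/def2-TZVP//B3LYP-D3(BJ)/def2-SVP in the gas phase came out 0.6 kcal/mol too low, which counts as a hit.

Where else could you start the count? The reactant end of the path is a minimum of its own, the complex of the two partners. From there the calculation finds a 29.5 kcal/mol barrier in electronic energy above the complex of the two partners at ωB97M-V/def2-TZVP//B3LYP-D3(BJ)/def2-SVP in the gas phase. Now ask the same question at the level of the geometry. Counted from the complex of the two partners the barrier in electronic energy at B3LYP-D3(BJ)/def2-SVP in the gas phase is 6.8 kcal/mol higher than counted from the separated molecules. One caution: in a basis of this size each partner borrows the other's basis functions once the two are close, which lowers the complex and the transition state by a few kcal/mol against the separated molecules (basis-set superposition).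

What happens if you keep the geometries and change the level? The barrier in electronic energy above the separated molecules in the gas phase, always with the saddle point and the minima on both sides as optimised at B3LYP-D3(BJ)/def2-SVP, comes to 18.3 kcal/mol at B3LYP-D3(BJ)/def2-SVP, 23.8 kcal/mol at B3LYP-D3(BJ)/def2-TZVP, 21.1 kcal/mol at PBE0-D3(BJ)/def2-TZVP, 27.5 kcal/mol at ωB97X-D/def2-TZVP and 25.6 kcal/mol at ωB97M-V/def2-TZVP. Take the shifts in turn. With B3LYP-D3(BJ)/def2-SVP as the reference, B3LYP-D3(BJ)/def2-TZVP//B3LYP-D3(BJ)/def2-SVP gives a barrier, counted from the separated molecules, that is 5.5 kcal/mol higher, in electronic energy in the gas phase. Next, with B3LYP-D3(BJ)/def2-SVP as the reference, PBE0-D3(BJ)/def2-TZVP//B3LYP-D3(BJ)/def2-SVP gives a barrier, counted from the separated molecules, that is 2.8 kcal/mol higher, in electronic energy in the gas phase. Last, with B3LYP-D3(BJ)/def2-SVP as the reference, ωB97X-D/def2-TZVP//B3LYP-D3(BJ)/def2-SVP gives a barrier, counted from the separated molecules, that is 9.2 kcal/mol higher, in electronic energy in the gas phase.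

Where does the step lead? The path ends with a reaction energy that comes to -28.1 kcal/mol in electronic energy between the minima at the two ends of the path at ωB97M-V/def2-TZVP//B3LYP-D3(BJ)/def2-SVP in the gas phase. The two sides show a reaction energy that comes to -32.0 kcal/mol in electronic energy between the separate, relaxed molecules of the two sides at ωB97M-V/def2-TZVP//B3LYP-D3(BJ)/def2-SVP in the gas phase. The blind forecast of -21.0 kcal/mol for the reaction energy in electronic energy between the separate, relaxed molecules of the two sides at ωB97M-V/def2-TZVP//B3LYP-D3(BJ)/def2-SVP in the gas phase came out 11.0 kcal/mol too high.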